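Notes to self, one step. Start at the reactant end of the path, with the two partners as drawn: `O=C1CC[N+:9](=[CH2:7])[N-:4]1.C[C:2]#[C:5]CO>>C[C:2]1=[C:5](CO)[CH2:7][N:9]2CCC(=O)[N:4]21`. The step drawn here, read from left to right, is a 1,3-dipolar cycloaddition of an azomethine imine to an alkyne.

Left partner: `[CH2:7]=[N+:9]1CCC(=O)[N-:4]1`. It is a five-membered ring holding two adjacent nitrogens, a carbonyl group and two methylene groups. One ring nitrogen, N9, carries the formal positive charge and a double bond out of the ring to the methylene carbon C7. The other, N4, carries the formal negative charge and is bonded to the carbonyl carbon. Right partner: `C[C:2]#[C:5]CO`, an alkyne with the triple bond C5-C2. C2 bears a methyl group, C5 a hydroxymethyl group.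

The drawn product is `C[C:2]1=[C:5](CO)[CH2:7][N:9]2CCC(=O)[N:4]12`. C7-C5 forms, and N4-C2 forms. Two bonds form, and the product holds two five-membered rings that share the bond between the two nitrogens. Going by the drawing, C7-N9 drops to a single bond, and C5-C2 goes from triple to double. Two things stay open along the path: where the transition state lies, and how the changes in C7-C5 and N4-C2 are spaced.

Conventions for these notes. Here the level is B3LYP-D3(BJ)/def2-SVP in the gas phase, energies are told in electronic energy and a barrier is measured from the complex of the two partners, save where something else is named. By bond order is meant the Wiberg bond order in the IAO basis.

Look at C7 and C5, and at N4 and C2. 2% into the stretch of the path in which the bonds change, the electronic energy at B3LYP-D3(BJ)/def2-SVP in the gas phase stands at 9.0 kcal/mol above the complex of the two partners; C7-C5 is 2.62 Å long (bond order 0.07), N4-C2 is 2.68 Å long (0.05).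

Where does the transition state lie? The transition state lies at 34% of the stretch of the path in which the bonds change. Judged by how far the bond changes have come at the transition state, 29% on average (under 40% early, over 60% late), the transition state is early; the per cent of the stretch says where it lies on the way, which is another measure. The climb to that saddle point comes out as a 16.5 kcal/mol barrier at B3LYP-D3(BJ)/def2-SVP in the gas phase, in electronic energy, above the complex of the two partners. Beside it stands an 18.4 kcal/mol barrier at ωB97M-V/def2-TZVP//B3LYP-D3(BJ)/def2-SVP in the gas phase, in electronic energy, above the complex of the two partners.

Do C7-C5 and N4-C2 change together or one after the other? Along the path C7-C5 changes before N4-C2. For C7-C5 the calculation places the midpoint of the change like this: C7-C5 reaches half of its change at 41% of the stretch of the path in which the bonds change. The partner bond comes next: N4-C2 reaches half of its change at 63% of that stretch. The path has a single stage.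

Next look at C7-C5 and N4-C2 again, on the far side of the saddle point. 49% into the stretch of the path in which the bonds change, the electronic energy at B3LYP-D3(BJ)/def2-SVP in the gas phase stands at 11.8 kcal/mol above the complex of the two partners; C7-C5 is 1.85 Å long (bond order 0.65), N4-C2 is 2.26 Å long (0.37).

The point at 49% of that stretch is not the path's end: its energy stands 60.5 kcal/mol above the minimum at the product end of the path. The step as a whole has a -48.7 kcal/mol reaction energy at B3LYP-D3(BJ)/def2-SVP in the gas phase, in electronic energy, between the minima at the two ends of the path.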